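Groups on the reacting atoms, read straight off the drawing: `C[C:6](=[O:4])[C:3](c1ccco1)=[C:7]=[O:2].C[C:8]#[CH:10]>>C[c:6]1[o:4][c:8](C)[cH:10][c:7](=[O:2])[c:3]1-c1ccco1`. As drawn, from left to right, this step is a [4+2] cycloaddition of an alpha-oxoketene with an alkyne to a 4H-pyran-4-one.

Start with the ketene. C3 carries two groups: a furan ring, attached through the furan carbon next to the ring oxygen, and an acetyl group. C6 and O4 are the carbonyl carbon and oxygen of that acetyl group, and C6 also has its methyl group. C3 is double-bonded to C7, and C7 is double-bonded to O2, which makes up the ketene unit. Reading along the molecule gives a chain of four atoms, O4, C6, C3 and C7, with O4 and C7 as its two ends.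

The alkyne is propyne. C8 bears a methyl group, C10 bears one hydrogen, and C8-C10 is the triple bond.

Two bonds form, one at each end of the chain. O4-C8 joins the acetyl oxygen to the methyl-bearing alkyne carbon. C7-C10 joins the ketene carbon to the hydrogen-bearing alkyne carbon. Inside the chain, O4-C6 drops to a single bond, C6-C3 rises to a double bond, and C3-C7 drops to a single bond. C8-C10 goes from triple to double as drawn.

What is new in the product is a six-membered ring of O4, C8, C10, C7, C3 and C6, with O4 as the ring oxygen. C6 and C8 each bear a methyl group, C10 its hydrogen and C3 the furan ring, and C7 is now the ring carbonyl carbon, with O2 on it.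

The geometries come from B3LYP-D3(BJ)/def2-SVP; the barriers, electronic energies in the gas phase, count from the separated molecules. The barrier of this step: 21.3 kcal/mol at M06-2X/def2-TZVP; 20.0 kcal/mol at ωB97M-V/def2-TZVP; the move, -1.3 kcal/mol. In its class, 127 steps computed alike, the same change comes to -1.0 kcal/mol in the median and to between -1.6 kcal/mol and -0.3 kcal/mol in eight of ten: this step lies inside that span. In eight of ten or more of these steps the class's median, added to the barrier at M06-2X/def2-TZVP, gave the barrier at ωB97M-V/def2-TZVP to within 0.7 kcal/mol: on a next step of the class computed alike allow for that much. For this step too the sum came within the allowance: 20.3 kcal/mol, 0.3 kcal/mol from its barrier at ωB97M-V/def2-TZVP; with nothing added the two barriers lie 1.3 kcal/mol apart; this step is itself among the 127 steps counted.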